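`O=[N+]([O-])c1ccc([C:5]#[N+:6][CH2-:9])cc1.CC(=O)[C:8]#[CH:1]`

Notes for later, starting with the groups at the reacting atoms as drawn: C5 carries a para-nitrophenyl ring, C9 is a methylene end with two hydrogens, C8 carries an acetyl group, and C1 carries one hydrogen. The reaction as drawn is `O=[N+]([O-])c1ccc([C:5]#[N+:6][CH2-:9])cc1.CC(=O)[C:8]#[CH:1]>>CC(=O)[C:8]1=[CH:1][C:5](c2ccc([N+](=O)[O-])cc2)=[N:6][CH2:9]1`. The step drawn here, read from left to right, is a 1,3-dipolar cycloaddition of a nitrile ylide to an alkyne.

Left side, two molecules. The ylide is a chain of C5, N6 and C9, with C5-N6 drawn as a triple bond, a formal positive charge on N6 and a formal negative charge on C9. The alkyne is a methyl ketone: its carbonyl carbon is bonded to C8, and C1-C8 is drawn as a triple bond.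

Right side, one molecule, with a ring of five atoms in the order C5, N6, C9, C8, C1. Two bonds form. C5-C1 is new and joins the aryl-bearing carbon of the ylide to the hydrogen-bearing end of the alkyne. C9-C8 is new and joins the methylene end to the acetyl-bearing carbon. No bond is gone as drawn. C5-N6 drops to a double bond, and C1-C8 drops to a double bond as well. The new C5-C1 bond stands between these two double bonds. The formal charges on N6 and C9 are absent on the product side. N6 now has two neighbours, C5 and C9, and no hydrogen. C8 has three neighbours: the carbonyl carbon, C1 and C9.

The energies are electronic, in the gas phase; both levels are run on one set of geometries, from B3LYP-D3(BJ)/def2-SVP; a reaction energy is the difference between the separate, relaxed molecules of the two sides. From M06-2X/def2-TZVP to ωB97M-V/def2-TZVP this step's reaction energy goes from -97.1 kcal/mol to -101.9 kcal/mol: a shift of -4.8 kcal/mol. Within the class, over 296 counted steps, the median shift is -4.8 kcal/mol and eight of ten fall between -5.7 kcal/mol and -4.2 kcal/mol; this step, one of those counted, lies inside that span. With a further step of this class in hand, the class's rule gives that step's reaction energy at ωB97M-V/def2-TZVP as the one at M06-2X/def2-TZVP less 4.8 kcal/mol, give or take 0.9 kcal/mol, as far as that span reaches from the median; what the margin covers is the shift's spread among the counted steps, not the error of either level. Worked on this step, -97.1 kcal/mol less 4.8 kcal/mol makes -101.9 kcal/mol: the value at ωB97M-V/def2-TZVP, to the tenth.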